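I start with what is drawn. The reactant is `C=[C:4]([O:8]C)[C:6](C)=[C:1]=[O:5]`. C4 carries a terminal methylene group and the methoxy oxygen O8. C6 carries a methyl group and sits between C4 and C1. C1 is the middle carbon of the cumulated unit that ends in O5. The product is `C=[C:4]=[C:6](C)[C:1](=[O:5])[O:8]C`. There O8, with its methyl group, sits on C1, and C4 is the middle carbon of a cumulated three-carbon chain.

Now the bonds. O8-C1 forms. C4-O8 breaks. C4-C6 rises to a double bond, and C6-C1 drops to a single bond. The reacting atoms C4, C6, C1 and O8 make a ring of four atoms at the transition state. I commit to that picture: the methoxy oxygen moves across C6 from one carbon to the other.

What would one expect from the structures alone? The forecaster reasoned that C1 is strongly electrophilic and that a lone pair on O8 would be drawn toward it. It reasoned that the oxygen should lean onto C1 while its old bond to C4 stayed largely intact. The forecaster expected the old bond to let go only afterwards, so that the path would feel like two stages around a single saddle point. The forecaster thought that the step should run strongly downhill, and it reasoned that the transition state would therefore come early. The forecaster argued that a four-membered ring should cost energy, but it expected the electrophilic ketene carbon and the driving force to bring the barrier down.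

Now I walk the path. Two conventions come up front. For the energies, energies are given in electronic energy at B3LYP-D3(BJ)/def2-SVP in the gas phase, unless something else is named, and a barrier is counted from the minimum at the reactant end of the path. For the bonds, the bond orders are of Wiberg's kind, in the IAO basis.

I look at the reactant end, and at the two bonds to O8 there. The calculation gives that at 1% of the stretch of the path in which the bonds change the electronic energy at B3LYP-D3(BJ)/def2-SVP in the gas phase is 9.8 kcal/mol above the minimum at the reactant end of the path, with O8-C1 at 2.32 Å (bond order 0.05), C4-O8 at 1.39 Å (0.98).

Next I want the other end of the stretch, with the same two bonds in view. The calculation gives that at 99% of that stretch the energy is 13.0 kcal/mol, with O8-C1 at 1.37 Å (bond order 0.98), C4-O8 at 2.31 Å (0.03).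

Where does each bond to O8 cross its midpoint? In the calculation O8-C1 is half changed at 53% of the stretch of the path in which the bonds change, and C4-O8 is half changed at 62% of that stretch. On the sequence: the blind forecast that O8-C1 would change before C4-O8 along the path has the numbers leaning for it: they put O8-C1 ahead, though not by enough on every measure for a firm call.

How many stages does the path have? On its shape: the forecast that the path would run in two stages does not hold: along the path the bonds change in one stage.

Where is the top? The calculation finds that the transition state lies at 64% of the stretch of the path in which the bonds change. On its position: the blind forecast that the transition state would be early does not hold: judged by how far the bond changes have come, the transition state is central.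

How high is the top? The calculation gives a barrier in electronic energy above the minimum at the reactant end of the path at B3LYP-D3(BJ)/def2-SVP in the gas phase that comes to 38.5 kcal/mol. Beside it stands a barrier in electronic energy above the minimum at the reactant end of the path at ωB97M-V/def2-TZVP//B3LYP-D3(BJ)/def2-SVP in the gas phase that comes to 40.0 kcal/mol. On the height: the blind forecast of 31.0 kcal/mol for the barrier in electronic energy above the minimum at the reactant end of the path at B3LYP-D3(BJ)/def2-SVP in the gas phase came out 7.5 kcal/mol too low.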